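Which bonds between the labelled atoms have to be made and which broken in `[CH:2]#[N+:3][CH2-:6].C[C:1](C1CC1)=[CH2:7]>>C[C@@:1]1(C2CC2)[CH2:6][N:3]=[CH:2][CH2:7]1`? As drawn, from left to right, this step is a 1,3-dipolar cycloaddition of a nitrile ylide to an alkene. C2-C7 and C6-C1 are the two new bonds of the product `C[C@:1]1(C2CC2)[CH2:7][CH:2]=[N:3][CH2:6]1`. C7-C1 drops to a single bond, and the carbon-nitrogen triple bond of the ylide is drawn as a double bond in the product; the drawing marks no bond as broken outright. The ylide `[CH:2]#[N+:3][CH2-:6]` is a chain of three atoms: C2 bears one hydrogen and a triple bond to N3, N3 carries the positive charge, and C6 is a methylene carbon with the negative charge. The alkene `[CH2:7]=[C:1](C)C1CC1` has a terminal methylene carbon, C7, double-bonded to C1, and C1 bears a methyl group and a cyclopropyl ring. The new ring of the product holds five atoms: C1, C6, N3, C2 and C7. By reaction energy is meant the difference between the separate, relaxed molecules of the two sides; both levels are run on one set of geometries, from B3LYP-D3(BJ)/def2-SVP; the comparison is of electronic energies in the gas phase. This step's reaction energy reads -71.0 kcal/mol at M06-2X/def2-TZVP and -74.5 kcal/mol at ωB97M-V/def2-TZVP: a shift of -3.5 kcal/mol. Among the 262 steps counted for this class, the shift has its median at -3.8 kcal/mol; -4.3 kcal/mol to -3.4 kcal/mol holds eight of ten; among those counted, this step lies inside that span. For a further step in this class, take 3.8 kcal/mol off the value at M06-2X/def2-TZVP, and the result estimates that step's reaction energy at ωB97M-V/def2-TZVP, give or take 0.5 kcal/mol, as far as that span reaches from the median; the margin tells how well the one level can stand in for the other in this class, not how accurate either is. Applied to this step, the rule turns -71.0 kcal/mol into -74.8 kcal/mol (less 3.8 kcal/mol); at ωB97M-V/def2-TZVP the calculation gives -74.5 kcal/mol; the two values lie 0.3 kcal/mol apart, inside the margin.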